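Which bonds have to be made and broken in `CC[C:2](=[O:6])/[CH:9]=[C:3](/C)[O:5][C:1](=O)c1ccccc1F>>CC/[C:2]([O:6][C:1](=O)c1ccccc1F)=[CH:9]/[C:3](C)=[O:5]`, and what does each labelled atom carry on either side?

The bond O6-C1 has to be made and the bond O5-C1 has to be broken; these are the two bonds that form or break in this step.

The step drawn here, read from left to right, is a 1,5-shift of an acyl group between the two oxygens of an enol ester of a 1,3-dicarbonyl compound.

Take the reactant, `CC[C:2](=[O:6])/[CH:9]=[C:3](/C)[O:5][C:1](=O)c1ccccc1F`, atom by atom. C1 is the carbonyl carbon of the acyl group: it holds a doubly bonded oxygen that carries no label, the single bond to O5, and a benzene ring with a fluorine on the ring carbon next to the one joined to C1. O5 is the ester oxygen, joined by single bonds to C1 and to C3. C3 carries a methyl group and O5, and it is double bonded to C9. C9 is a carbon with one hydrogen, and a single bond joins it to C2. C2 carries an ethyl group and is double bonded to O6, a ketone oxygen with no other bond. The chain O6, C2, C9, C3, O5 links the two oxygens through three carbons, and C1 stands on one end of it.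

C1 keeps its doubly bonded oxygen and its fluorinated ring; its oxygen partner is what changes. In the same step, C2-C9 rises to a double bond, C3-O5 rises to a double bond, O6-C2 drops to a single bond and C9-C3 drops to a single bond. What is new in the product, `CC/[C:2](=[CH:9]/[C:3](C)=[O:5])[O:6][C:1](=O)c1ccccc1F`, is an ester link at O6 and a ketone at C3: C2 now bears the ethyl group and O6, and C3 bears the methyl group and O5 as a carbonyl oxygen with no other bond.

Counted from the reactant at its lowest located minimum; in this class one molecule passes through the saddle point; all at B3LYP-D3(BJ)/def2-SVP, geometries and harmonic frequencies too, as an ideal gas at 298.15 K and 1 atm.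

A Gibbs free energy of activation adds to the electronic barrier the changes in zero-point energy, thermal enthalpy and, times minus the temperature, entropy.

This reaction's barrier: 12.9 kcal/mol in electronic energy, 12.7 kcal/mol in free energy; the correction is -0.2 kcal/mol.

213 reactions counted for the class: a median correction of +0.7 kcal/mol, four in five between -0.2 kcal/mol and +1.6 kcal/mol; here it lies at the lower end of that range.

What to try on a further reaction of the class: add 0.7 kcal/mol, allow a margin of 0.9 kcal/mol; at least four cases in five stayed inside that.

12.9 kcal/mol plus 0.7 kcal/mol makes 13.6 kcal/mol; computed: 12.7 kcal/mol; the gap, 0.9 kcal/mol, lies inside the margin.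

How often such an estimate holds was counted on some computed cases of the class; for further cases it may hold less often.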